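Question: what does the barrier of the cycloaddition `Cl[C:4]#[N+:3][O-:7].CC(=O)/[CH:2]=[CH:6]/N(C)C>>CC(=O)[C@H:2]1[C:4](Cl)=[N:3][O:7][C@@H:6]1N(C)C` amount to, and from where is it counted?

Read the structures as drawn. In `Cl[C:4]#[N+:3][O-:7]` the carbon C4 carries a chlorine atom and is joined to the positively charged N3, which carries the negatively charged O7. In `CC(=O)/[CH:2]=[CH:6]/N(C)C` the carbon C2 carries an acetyl group and its neighbour C6 carries a dimethylamino group. C4-C2 forms and O7-C6 forms. The product `CC(=O)[C@H:2]1[C:4](Cl)=[N:3][O:7][C@@H:6]1N(C)C` contains a ring of five atoms. In that ring C4-N3 drops to a double bond and C2-C6 drops to a single bond.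

The forecaster reasoned that the amino group would push electron density across the double bond toward C2. It reasoned that C4 would be the electrophilic end of the dipole, sharpened by the chlorine. The given pairing of ends should then suit the polarity of both partners, and the shift of charge between them was expected to ease the climb compared with a plain alkene. The forecaster thought that the acetyl group could keep its conjugation at small cost as C2 pyramidalises. For the reaction energy, the forecaster argued that trading two pi bonds for two sigma bonds should release much energy. It expected part of that to be paid back through the lost conjugation of the alkene and the demands of the new ring.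

Now the energies, and their convention: what follows is electronic energy at ωB97M-V/def2-TZVP on geometries from B3LYP-D3(BJ)/def2-SVP in the gas phase wherever nothing else is named, with each barrier counted from the separated molecules. The saddle point, whose reacting atoms form a ring of five atoms and whose acetyl carbonyl group is s-cis to the reacting C2-C6 double bond, stands at a barrier of 6.4 kcal/mol in electronic energy above the separated molecules at ωB97M-V/def2-TZVP//B3LYP-D3(BJ)/def2-SVP in the gas phase. The blind forecast of 10.0 kcal/mol for the barrier in electronic energy above the separated molecules at ωB97M-V/def2-TZVP//B3LYP-D3(BJ)/def2-SVP in the gas phase was 3.6 kcal/mol too high. For the product side, the blind forecast of -40.0 kcal/mol for the reaction energy in electronic energy between the separate, relaxed molecules of the two sides at ωB97M-V/def2-TZVP//B3LYP-D3(BJ)/def2-SVP in the gas phase was 12.6 kcal/mol too high.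

Next, the starting point of the count. The two partners form a complex, and from there the calculation finds a barrier of 13.7 kcal/mol in electronic energy above the complex of the two partners at ωB97M-V/def2-TZVP//B3LYP-D3(BJ)/def2-SVP in the gas phase. At the level of the geometries, counted from the complex of the two partners the barrier in electronic energy at B3LYP-D3(BJ)/def2-SVP in the gas phase is 8.9 kcal/mol higher than counted from the separated molecules. The depth of the complex is no sharp number here: in a double-zeta basis close partners borrow each other's basis functions, and that lowers both the complex and the transition state by a few kcal/mol against the separated molecules.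

Then the level of theory. On fixed geometries, keeping the structures of the saddle point and of the minima on both sides as B3LYP-D3(BJ)/def2-SVP gave them, the barrier in electronic energy above the separated molecules in the gas phase is 0.3 kcal/mol at B3LYP-D3(BJ)/def2-SVP, 6.9 kcal/mol at B3LYP/6-31G(d), 4.2 kcal/mol at PBE0-D3(BJ)/def2-TZVP, 5.2 kcal/mol at ωB97X-D/def2-SVP and 6.4 kcal/mol at ωB97M-V/def2-TZVP. As shifts against the geometry's own level: set against B3LYP-D3(BJ)/def2-SVP, B3LYP/6-31G(d)//B3LYP-D3(BJ)/def2-SVP raises the barrier, counted from the separated molecules, by 6.6 kcal/mol, both in electronic energy in the gas phase. Set against B3LYP-D3(BJ)/def2-SVP, PBE0-D3(BJ)/def2-TZVP//B3LYP-D3(BJ)/def2-SVP raises the barrier, counted from the separated molecules, by 3.9 kcal/mol, both in electronic energy in the gas phase. Set against B3LYP-D3(BJ)/def2-SVP, ωB97X-D/def2-SVP//B3LYP-D3(BJ)/def2-SVP raises the barrier, counted from the separated molecules, by 4.9 kcal/mol, both in electronic energy in the gas phase.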